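Take the reaction as drawn and read off the groups on its reacting atoms: `FC(F)(F)c1cccc([C:8]([CH:3]=[C:1]=[O:6])=[O:5])c1.C[C:7](C(F)(F)F)=[O:4]>>C[C@:7]1(C(F)(F)F)[O:5][C:8](c2cccc(C(F)(F)F)c2)=[CH:3][C:1](=[O:6])[O:4]1`. What stands around the ketene end of the first molecule, `[O:6]=[C:1]=[CH:3][C:8](=[O:5])c1cccc(C(F)(F)F)c1`? C1 carries O6 and closes the ketene, and C3 next to it bears one hydrogen. On the other side of C3 stands C8, a ketone carbon with O5 on it. C8 also carries a benzene ring, and that ring has a trifluoromethyl group in the meta position.

And the second molecule, `C[C:7](=[O:4])C(F)(F)F`? It is a ketone as well: C7 bears a methyl group and a trifluoromethyl group, and O4 is its carbonyl oxygen.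

Now you look at the other side of the arrow, `C[C@@:7]1(C(F)(F)F)[O:4][C:1](=[O:6])[CH:3]=[C:8](c2cccc(C(F)(F)F)c2)[O:5]1`. What do you find there? The product holds a six-membered ring with two oxygen atoms in it. Walk around that ring and you pass C7, O5, C8, C3, C1, O4, and then you are back at C7.

So which bonds must change? Two bonds form, O5-C7 and C1-O4, and no bond breaks as drawn. The ketone oxygen O5 is now a ring oxygen between C8 and C7, and C8 carries a double bond to C3. C1 has become the carbonyl carbon of a cyclic ester, with O6 still on it. And C7? It now bears four different groups, methyl, trifluoromethyl, O4 and O5, and it is a stereocentre in the product as drawn.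

Each number in a solvent rests on single points at the gas-phase geometries, in electronic energy at B3LYP-D3(BJ)/def2-SVP, and is set against the gas phase; the barrier is counted from the complex of the two partners; up to 0.5 kcal/mol counts as about the same. For this step the calculation finds a barrier of 5.3 kcal/mol in the gas phase. For acetonitrile, the conductor-like model raises the barrier by 1.7 kcal/mol; SMD raises it by 1.3 kcal/mol. For toluene, the conductor-like model raises the barrier by 0.9 kcal/mol; SMD raises it by 0.5 kcal/mol: the second counts as about the same as in the gas phase. In the conductor-like model the barrier comes out 0.8 kcal/mol higher in acetonitrile than in toluene. Each of the two new bonds joins an oxygen to a carbon: O5 to C7 and O4 to C1. Charges are IAO charges. The labelled atoms are C1 and O6 of the ketene end, C3 beside it, C8 and O5 of the ketone in the first molecule, and C7 and O4 of the carbonyl group in the second; at them O5-C7 and C1-O4 form, C8-C3 rises to a double bond, and O5-C8, C3-C1 and C7-O4 each drop to a single bond. Signs aside, the labelled atoms bear about as much charge at the transition state as at the reactant end of the path. In every 100 steps computed alike whose labelled atoms bear about as much charge, signs aside, at the transition state, acetonitrile in the conductor-like model lowers the barrier in 48, raises it in 17 and leaves it about the same in 35: this step belongs to the 17 with the higher barrier; in SMD acetonitrile raises this step's barrier.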